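B: When the substrate meets the cyclopentadiene, which new carbon-carbon bond is the shorter at the transition state?

A: Take the drawing: `c1ccc(s1)C(/[CH:6]=[CH:7]/c1c2ccccc2c(O)cc1)=O.C1[CH:8]=[CH:2][CH:9]=[CH:1]1.FC(F)(F)c1cc(cc(C(F)(F)F)c1)NC(Nc1cc(cc(c1)C(F)(F)F)C(F)(F)F)=S>>c1ccc(C(=O)[C@@H:6]2[C@H:1]3C[C@@H:8]([C@H:7]2c2c4ccccc4c(cc2)O)[CH:2]=[CH:9]3)s1.FC(c1cc(cc(c1)C(F)(F)F)NC(Nc1cc(cc(c1)C(F)(F)F)C(F)(F)F)=S)(F)F`. As drawn, the step is a Diels-Alder reaction of an unsaturated carbonyl compound with a thiourea beside it.

B: Which bonds does the drawing change?

A: C7-C8 forms, and C6-C1 forms. C6-C7 becomes single, C8-C2 turns into a single bond, C9-C1 falls to a single bond, and C2-C9 turns into a double bond.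

B: What sits on those atoms?

A: C6 carries the carbonyl group, whose carbon also bears a thiophene ring. C7 carries a naphthalene ring system with a hydroxyl group on it. C8 and C1 are the outer carbons of the diene, each bonded to the ring's methylene carbon. The diaryl thiourea stands on both sides of the arrow, with its two nitrogens and its trifluoromethyl groups, and none of its bonds changes as drawn.

B: C6 and C7 bear different groups. How long are C7-C8 and C6-C1 at the saddle point?

A: C7-C8 at the saddle point, 2.04 Å, is shorter than C6-C1, 2.40 Å.

B: And how long are these bonds in the product?

A: There the calculation yields C7-C8 of length 1.57 Å at the product end and a C6-C1 distance of 1.58 Å at the path's product end.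

B: What else describes the new bonds at the transition state?

A: Throughout, bond orders are Wiberg values, computed with GFN2-xTB. The saddle point shows a bond order of 0.41 for C7-C8 at the saddle point and a bond order of 0.21 for C6-C1.

B: C6-C7, C8-C2 and C9-C1 are double in the reactants and single in the product. What stands between those pictures?

A: The optimised structure shows a bond order of 1.36 for C6-C7 at the saddle point, a bond order of 1.40 for C8-C2 and a bond order of 1.51 for C9-C1.

B: And C2-C9, single in the reactants and double in the product?

A: Here the saddle point has a bond order of 1.40 for C2-C9 in the transition state.

B: How large is the barrier?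

A: On energies, the measure is gas-phase electronic energy, from the reactant-side minimum; in that minimum the molecules lie together as a single complex. Geometries and energies rest on OrbMol v2 (a neural network potential). The potential stands in for ωB97M-V/def2-TZVPD. Geometries and energies both carry a correction from a small network taught on related steps at the potential's target DFT level. The step has an 18.8 kcal/mol barrier. The barrier starts from a single arrangement and conformer of the partners, and a lower one may exist.

B: And the energy balance of the step?

A: The calculation yields a -17.5 kcal/mol reaction energy between the minima at either end, the products staying together as one complex. A hydrogen bond that is not drawn joins a hydrogen on nitrogen of the diaryl thiourea to a carbonyl oxygen at all three points. Not drawn is a hydrogen bond at all three points, from another hydrogen on nitrogen of the diaryl thiourea to a carbonyl oxygen. The carbonyl group on the alkene lies under the diene (endo), and the other approach is not told here.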